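`C1CN(C[C@H]1N(C(=O)c1ccc(cc1)-c1ccc(C(F)(F)F)cc1)C)C(=O)N1CC[C@H:1](C1)[N:6]([CH2:7][CH2:5]C(C)(c1ccc(Cl)cc1)C)[C:4](=[O:2])[CH3:3]`

The part that moves is the link C4-N6, which joins an acetyl carbonyl carbon to a nitrogen with two carbon groups, in this molecule: `C1CN(C[C@H]1N(C(=O)c1ccc(cc1)-c1ccc(C(F)(F)F)cc1)C)C(=O)N1CC[C@H:1](C1)[N:6]([CH2:7][CH2:5]C(C)(c1ccc(Cl)cc1)C)[C:4](=[O:2])[CH3:3]`. The motion is a turn around the bond from carbon to nitrogen of a tertiary amide. On one side of the link, C4 carries the oxygen O2 and the methyl carbon C3. On the other side, N6 carries C1 and C7, and these two groups are very different. C1 is a stereocentre in a saturated ring that holds one nitrogen. That ring nitrogen belongs to a urea, which leads to a second saturated ring and on to an N-methyl amide with a biphenyl group ending in trifluoromethyl. C7 starts an open chain: C7-C5, then a carbon with two methyl groups, then a benzene ring with chlorine at its para position. Both energies and geometries were taken from a neural network potential, OrbMol v2.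

The drawing gives the connections but leaves the shape open. Which of C1 and C7 faces O2 at each end of the motion? Which way do they pass the carbonyl on the way over? What happens to C4-N6 and to the shape at N6 along the path? Does the methyl link C4-C3 take part? Do the two groups on N6 hold still while the carbonyl turns? What does the passage cost?

Take O2 as the reference point. C1 and C7 trade places: C1 is on the side of O2 in the starting form, C7 in the final form. The torsion O2-C4-N6-C7 passes from about -170° through 66° at the top of the barrier to about 10°. At the top of the barrier the torsion angle O2-C4-N6-C1 comes to -62°; it is about -10° in the starting form and about 170° in the final form. At the top of the barrier both groups on N6 lean toward O2, one on each face of the carbonyl plane.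

Now look at the link itself and its nitrogen. At the top of the barrier C4-N6 stands at 1.45 Å; it is 1.37 Å in the starting form and 1.37 Å in the final form. The sum of the three bond angles at N6 goes from 357° in the starting form to about 335° at the top of the barrier and to 358° in the final form. On the acetyl side, C4-C3 passes from 1.51 Å through 1.50 Å at the top of the barrier to 1.51 Å.

Next, follow the chain on C7. In the starting form the dihedral angle C4-N6-C7-C5 is about 100°, at the top of the barrier 169°, in the final form about 80°. The group joined through N6-C7 turns as well, and the group joined through N6-C1 turns as well. The potential stands in for ωB97M-V in def2-TZVPD.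

That leaves the last question, the energies. The measure is gas-phase electronic energy, from the starting form. The path from one amide form to the other crosses a saddle point 21.2 kcal/mol above the start. The barrier rests on a single starting conformer. Counted from the start, the final form is 7.1 kcal/mol higher. The final form then faces 14.1 kcal/mol for the reverse step. Only one of the two ways over the top was followed.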